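`C[C@H]1[C@H](C=O)[C@:3]2(C)[N:2]=[N:6][C@H:1]1[N:8]=[N:9]2>>C[C@H]1[C@H](C=O)[C:3](C)=[N:2][N:6]=[CH:1]1.[N:8]#[N:9]`

`C[C@@H]1[C@@H](S(C)(=O)=O)[C@@:3]2(C)[N:2]=[N:6][C@@H:1]1[N:8]=[N:9]2>>C[C@@H]1[C@@H](S(C)(=O)=O)[C:3](C)=[N:2][N:6]=[CH:1]1.[N:8]#[N:9]`

The two reactions drawn here belong to one class: read from left to right, each is a retro-Diels-Alder loss of dinitrogen from the bridged adduct of an azine and an alkene or allene.

The single change between the two structures is one group on one ring carbon: the formyl member has a formyl group there, and the methylsulfonyl member has a methylsulfonyl group, attached through sulfur. Each starting molecule is a bridged bicycle, with three two-atom bridges joining the bridgehead carbons C1 and C3. One bridge is the nitrogen pair N2 and N6, drawn with a double bond. The second is the nitrogen pair N8 and N9, also drawn with a double bond. The third is a pair of saturated carbons, one bearing a methyl group and the other bearing the changed group. C3 carries a methyl group of its own, and C1 carries a hydrogen. The carbon with the changed group is bonded directly to C3, an atom that loses a bond, and the group therefore sits next to a reacting atom. In both members, C3-N9 and N8-C1 break, and no bond forms between atoms that were apart. C3-N2 rises to a double bond, C1-N6 rises to a double bond, and N6-N2 drops to a single bond. N8 and N9 leave as dinitrogen, drawn with a triple bond. The other product is a six-membered ring holding two adjacent nitrogens and both saturated carbons, with the changed group still in place.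

Both media use one set of geometries, optimised in the gas phase; all barriers here are electronic energies from one level, B3LYP-D3(BJ)/def2-SVP; which barrier is the lower is said only for gaps over 1.0 kcal/mol; either member's barrier starts from the reactant at its lowest located minimum.

For the formyl member the barrier in the gas phase is 9.5 kcal/mol, for the methylsulfonyl member it is 8.2 kcal/mol; the gap is 1.3 kcal/mol, and the lower barrier is the methylsulfonyl member's.

The formyl member comes to a barrier of 9.6 kcal/mol in a conductor-like polarizable continuum model of toluene, the methylsulfonyl member to one of 8.3 kcal/mol; the gap is 1.3 kcal/mol, and the lower barrier is the methylsulfonyl member's.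

Between the gas phase and the conductor-like model of toluene the two barriers move by +0.1 kcal/mol (the formyl member) and +0.1 kcal/mol (the methylsulfonyl member); the gap, the methylsulfonyl member's barrier less the formyl member's, stays at -1.3 kcal/mol: unchanged to the tenth.

For the 416 pairs counted in this class, which 385 reactions make up, 1.0 kcal/mol is the median size of a barrier's move and 0.1 kcal/mol that of a gap's; eight of ten gaps move by 0.2 kcal/mol or less; of the 71 pairs whose gap is called in the gas phase, the order in the conductor-like model of toluene is the same in 58, the reverse in none and too close to call in 13; the class's count takes in this pair too.

Should a further pair of this class come up, carry the gap over from the gas phase to the conductor-like model of toluene unchanged and allow 0.2 kcal/mol, which covers eight cases of ten; a barrier by itself moves by 1.0 kcal/mol in the median, at least twice as far as a gap (0.1 kcal/mol); what is counted is what the change of medium does to a pair's gap, not the error of the continuum model.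

This pair's own move of the gap, 0.0 kcal/mol, lies within the 0.2 kcal/mol that covers eight cases of ten; the pair's order holds: the methylsulfonyl member has the lower barrier in the gas phase and in the conductor-like model of toluene.

How often such an estimate holds was counted on some computed cases of the class; for further cases it may hold less often.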